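The drawing `FC(F)[C:6]#[N+:9][S-:2].C[C:5](C)=[CH:4]C1CC1>>C[C:5]1(C)[S:2][N:9]=[C:6](C(F)F)[C@H:4]1C1CC1` names the bonds to be made: C6-C4 and S2-C5 form. C4-C5 drops to a single bond, and C6-N9, drawn triple on the left, is drawn double on the right. The formal charges on N9 and S2 are absent from the right-hand side. The product `CC1(C)SN=C(C(F)F)[C@H]1C1CC1` carries a five-membered ring of sulfur, nitrogen and three carbons, and that ring bears a difluoromethyl group, a cyclopropyl group and two methyl groups. As drawn, from left to right, this step is a 1,3-dipolar cycloaddition of a nitrile sulfide to an alkene.

How high is the barrier of this step? And which number has a claim to that name, when one saddle point can be quoted in several kinds of energy and from more than one zero? As the convention for what comes, barriers are counted from the separated molecules; unless something else is named they are given in electronic energy, in the gas phase, at ωB97M-V/def2-TZVP//B3LYP-D3(BJ)/def2-SVP. On that footing the calculation yields a barrier of 7.1 kcal/mol in electronic energy above the separated molecules at ωB97M-V/def2-TZVP//B3LYP-D3(BJ)/def2-SVP in the gas phase. Including the zero-point term brings a barrier of 7.8 kcal/mol in electronic energy with zero-point energy above the separated molecules at ωB97M-V/def2-TZVP//B3LYP-D3(BJ)/def2-SVP in the gas phase. Enthalpy comes next, with a barrier of 7.5 kcal/mol in enthalpy above the separated molecules at ωB97M-V/def2-TZVP//B3LYP-D3(BJ)/def2-SVP in the gas phase.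

The free energy of activation is the difference in Gibbs free energy between the transition state and the chosen starting state, at a stated temperature and standard state. The harmonic treatment gives a barrier of 21.6 kcal/mol in free energy (harmonic, 1 atm) above the separated molecules at ωB97M-V/def2-TZVP//B3LYP-D3(BJ)/def2-SVP in the gas phase. With the low modes handled after Grimme, the same saddle point has a barrier of 21.8 kcal/mol in free energy (low modes after Grimme, 1 atm) above the separated molecules at ωB97M-V/def2-TZVP//B3LYP-D3(BJ)/def2-SVP in the gas phase. The standard state is the final choice on this line. The harmonic treatment then gives a barrier of 19.7 kcal/mol in free energy (harmonic, 1 M) above the separated molecules at ωB97M-V/def2-TZVP//B3LYP-D3(BJ)/def2-SVP in the gas phase, and the Grimme treatment gives a barrier of 19.9 kcal/mol in free energy (low modes after Grimme, 1 M) above the separated molecules at ωB97M-V/def2-TZVP//B3LYP-D3(BJ)/def2-SVP in the gas phase.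

From where is the barrier counted? Up to this point every count began at the separated molecules. The two partners also form a complex, and from that zero the calculation arrives at a barrier of 12.3 kcal/mol in electronic energy above the complex of the two partners at ωB97M-V/def2-TZVP//B3LYP-D3(BJ)/def2-SVP in the gas phase. The same zero carries a barrier of 13.9 kcal/mol in free energy (low modes after Grimme, 1 M) above the complex of the two partners at ωB97M-V/def2-TZVP//B3LYP-D3(BJ)/def2-SVP in the gas phase. One saddle point thus stands on two zeros. Counted from the complex of the two partners the barrier in electronic energy at B3LYP-D3(BJ)/def2-SVP in the gas phase is 8.7 kcal/mol higher than counted from the separated molecules. The depth of the complex is no sharp number here: in a double-zeta basis close partners borrow each other's basis functions, and that lowers both the complex and the transition state by a few kcal/mol against the separated molecules.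

Where does the step lead? The step shows a -55.5 kcal/mol reaction energy in electronic energy between the minima at the two ends of the path at ωB97M-V/def2-TZVP//B3LYP-D3(BJ)/def2-SVP in the gas phase. The path also has a -43.8 kcal/mol reaction energy in electronic energy between the minima at the two ends of the path at B3LYP-D3(BJ)/def2-SVP in the gas phase.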